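`c1ccc([N-:9][N+:7]#[CH:3])cc1.N#CC[N:6]=[CH2:2]`

C3-N6 and N9-C2 are the bonds you have to make in `c1ccc([N-:9][N+:7]#[CH:3])cc1.N#CC[N:6]=[CH2:2]>>N#CC[N:6]1[CH:3]=[N:7][N:9](c2ccccc2)[CH2:2]1`. The step drawn here, read from left to right, is a 1,3-dipolar cycloaddition of a nitrile imine to an imine. What do you start from? On the left stands the nitrile imine: a phenyl ring on N9, which carries the negative charge, N9 joined to N7, which carries the positive charge, and N7 triply bonded to C3, a carbon with one hydrogen. Its partner is the imine: N6 doubly bonded to C2, a methylene end, with a cyanomethyl group as the other substituent on N6. What do you end with? One molecule with a five-membered ring, running N6, C3, N7, N9, C2. Which bonds are new? C3-N6 forms, joining the carbon of the nitrile imine to the imine nitrogen, and N9-C2 forms, joining the phenyl-bearing nitrogen to the methylene carbon. And what is gone? No atom leaves its partner here, but C3-N7 drops to a double bond and N6-C2 drops to a single bond. Look at the charges as well: N7 and N9 are neutral as drawn in the product. The comparison is of electronic energies in the gas phase; one set of geometries, optimised at B3LYP-D3(BJ)/def2-SVP, serves both levels; each reaction energy is taken between the separate, relaxed molecules of the two sides. For this step the calculation gives a reaction energy of -60.4 kcal/mol at B3LYP-D3(BJ)/def2-SVP and of -62.6 kcal/mol at ωB97M-V/def2-TZVP; the shift is -2.2 kcal/mol. In this class, with 49 steps counted, the shift has its median at -3.0 kcal/mol; -4.9 kcal/mol to -1.7 kcal/mol holds eight of ten; among those counted, this step lies inside that span. For a further step in this class, the estimate of the reaction energy at ωB97M-V/def2-TZVP is the value at B3LYP-D3(BJ)/def2-SVP less 3.0 kcal/mol, allowing 1.9 kcal/mol, that span's farthest reach from its median; such a margin covers the move from one level to the other and says nothing of the error left at the second. Worked on this step, -60.4 kcal/mol less 3.0 kcal/mol makes -63.4 kcal/mol; the value computed at ωB97M-V/def2-TZVP is -62.6 kcal/mol; the difference, 0.8 kcal/mol, is inside the margin.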